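`CC(C)/[CH:3]=[S+:1]/[O-:8].C[C:9]#[C:5]c1ncco1`

How much does a barrier depend on the level of theory, if we stay with one and the same saddle point?

The ring in which the bonds change has five atoms at the saddle point, C3, S1, O8, C9 and C5, and they come from this step: `CC(C)/[CH:3]=[S+:1]/[O-:8].C[C:9]#[C:5]c1ncco1>>CC(C)[C@H:3]1[S:1][O:8][C:9](C)=[C:5]1c1ncco1`. The step drawn here, read from left to right, is a 1,3-dipolar cycloaddition of a sulfine (a thiocarbonyl oxide) to an alkyne.

Read the left side atom by atom. C3 carries a hydrogen and the isopropyl group and is doubly bonded to S1. S1 bears the formal plus charge, and O8, bound to it, bears the formal minus charge. In the alkyne, C9 carries the methyl group, C5 carries the oxazole ring, and a triple bond joins the two. On the right, both formal charges are gone. The new bond C3-C5 forms at one end of the alkyne, and the new bond O8-C9 forms at the other. C3-S1 drops to a single bond, and C5-C9 is a double bond in the product.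

The saddle point and the minima on both sides were optimised at B3LYP-D3(BJ)/def2-SVP, and every other level in this answer is a single point on those structures. Two questions stand open. How high is the barrier at each level? And how far does each single point stand from the geometry's own level?

Barriers are counted from the complex of the two partners; unless something else is named they are given in electronic energy, in the gas phase, at B3LYP-D3(BJ)/def2-SVP. For the geometry's own level, the calculation finds an 18.2 kcal/mol barrier in electronic energy above the complex of the two partners at B3LYP-D3(BJ)/def2-SVP in the gas phase. The first single point on the same structures brings a 21.4 kcal/mol barrier in electronic energy above the complex of the two partners at B3LYP/def2-SVP//B3LYP-D3(BJ)/def2-SVP in the gas phase. The second single point, with another functional, yields a 17.2 kcal/mol barrier in electronic energy above the complex of the two partners at PBE0-D3(BJ)/def2-SVP//B3LYP-D3(BJ)/def2-SVP in the gas phase. The remaining single point, with another basis set, comes to a 17.6 kcal/mol barrier in electronic energy above the complex of the two partners at B3LYP-D3(BJ)/6-31G(d)//B3LYP-D3(BJ)/def2-SVP in the gas phase.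

What of the energy between the two ends of the path? The optimised minima give a reaction energy of -60.6 kcal/mol in electronic energy between the minima at the two ends of the path at B3LYP-D3(BJ)/def2-SVP in the gas phase. The first single point has a reaction energy of -56.3 kcal/mol in electronic energy between the minima at the two ends of the path at B3LYP/def2-SVP//B3LYP-D3(BJ)/def2-SVP in the gas phase. Next stands a reaction energy of -68.7 kcal/mol in electronic energy between the minima at the two ends of the path at PBE0-D3(BJ)/def2-SVP//B3LYP-D3(BJ)/def2-SVP in the gas phase. The remaining single point brings a reaction energy of -59.3 kcal/mol in electronic energy between the minima at the two ends of the path at B3LYP-D3(BJ)/6-31G(d)//B3LYP-D3(BJ)/def2-SVP in the gas phase.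

Now back to the barrier and the distance of each single point from the geometry's own level. For the first of them, going from B3LYP-D3(BJ)/def2-SVP to B3LYP/def2-SVP//B3LYP-D3(BJ)/def2-SVP, in electronic energy in the gas phase, raises the barrier, counted from the complex of the two partners, by 3.1 kcal/mol. For the other basis set, going from B3LYP-D3(BJ)/def2-SVP to B3LYP-D3(BJ)/6-31G(d)//B3LYP-D3(BJ)/def2-SVP, in electronic energy in the gas phase, moves the barrier, counted from the complex of the two partners, by 0.6 kcal/mol, which counts as about the same. Outside that comparison, ωB97M-V/def2-TZVP, which benchmarks usually find more accurate, gives this step a barrier of 24.9 kcal/mol and a reaction energy of -52.2 kcal/mol on the same geometries.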